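I start with what is drawn. One molecule is `CC(=O)/[CH:5]=[N+:2](/C)[O-:8]`. C5 carries an acetyl group and a hydrogen. N2 carries a methyl group and the positive formal charge, and O8 carries the negative one. The other molecule is `COC(=O)CC[C:7]#[CH:4]`. C4 is the terminal carbon of the triple bond and carries a hydrogen. C7 carries a chain of two methylene groups that ends in a methyl ester.

So the reacting ends are clear. C5 and O8 are the two ends of one unit, with N2 between them. C4 and C7 are the two ends of the other. Two ends can meet two ends in two ways, and I write both down.

The path named substituted carbon at oxygen is `CC(=O)/[CH:5]=[N+:2](/C)[O-:8].COC(=O)CC[C:7]#[CH:4]>>COC(=O)CC[C:7]1=[CH:4][C@H:5](C(C)=O)[N:2](C)[O:8]1`. Here C5-C4 forms and O8-C7 forms, and the chain-bearing carbon ends up bonded to O8.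

The path named substituted carbon at carbon is `CC(=O)/[CH:5]=[N+:2](/C)[O-:8].COC(=O)CC[C:7]#[CH:4]>>COC(=O)CC[C:7]1=[CH:4][O:8][N:2](C)[C@@H:5]1C(C)=O`. Here C5-C7 forms and O8-C4 forms, and the chain-bearing carbon ends up bonded to C5.

Each product has a ring of five atoms. C5-N2 drops to a single bond in both products, and C4-C7 is a double bond in both.

Which way should it go from the structures alone? The forecaster reasoned that the acetyl group would pull density away from C5. It reasoned that the empty orbital of that molecule would have its largest lobe on C5. The forecaster thought that the filled orbital of the alkyne would be largest on C4. That match would join C5 to C4 and O8 to C7. The forecaster argued that the chain on C7 would get in the way of the acetyl group on C5 in the rival path. It reasoned that placing the chain next to the small O8 would remove that trouble. The forecaster expected that the substituted carbon at oxygen path would have the lower barrier.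

What follows is electronic energy at ωB97M-V/def2-TZVP on geometries from B3LYP-D3(BJ)/def2-SVP in the gas phase, with each barrier counted from the separated molecules, wherever nothing else is named.

On the two barriers, the blind forecast that the substituted carbon at oxygen path would have the lower barrier does not hold: the barrier in electronic energy above the separated molecules at ωB97M-V/def2-TZVP//B3LYP-D3(BJ)/def2-SVP in the gas phase on the substituted carbon at carbon path, 10.2 kcal/mol, and that on the substituted carbon at oxygen path, 10.6 kcal/mol, are about the same.

Now I go inside each path. At each transition state the reacting atoms form a ring of five atoms, and in both transition states the acetyl carbonyl group is s-trans to the reacting C5-N2 double bond. I take the substituted carbon at oxygen path now. Its saddle point has C5-C4 at 2.18 Å and O8-C7 at 2.12 Å at the transition state of the substituted carbon at oxygen path.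

I need a scale for how far each bond has come, and here it is: the bond orders are of Wiberg's kind, in the IAO basis, at B3LYP-D3(BJ)/def2-SVP. On that scale, C5-C4 has covered 33% of the way to its product bond order at the transition state of the substituted carbon at oxygen path, and O8-C7 has covered 28% of the way to its product bond order.

Now the rival path. Its saddle point has C5-C7 at 2.26 Å and O8-C4 at 1.99 Å at the transition state of the substituted carbon at carbon path. Next I read the progress of these two bonds. C5-C7 has covered 31% of the way to its product bond order, and O8-C4 has covered 36% of the way to its product bond order. At the transition state of the substituted carbon at carbon path, O8-C4 and C5-C7 are about equally far along.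

Where do the saddle points sit on their paths? I can answer for both at once: the transition state is early in both paths.

Back to the energies, with the two barriers side by side. The barrier in electronic energy above the separated molecules at ωB97M-V/def2-TZVP//B3LYP-D3(BJ)/def2-SVP in the gas phase of the substituted carbon at oxygen path and that of the substituted carbon at carbon path lie 0.4 kcal/mol apart, which counts as about the same. The substituted carbon at carbon path and the substituted carbon at oxygen path lie too close to name a winner.

I check the same pair once more, with the method that gave the geometries: the barrier in electronic energy above the separated molecules at B3LYP-D3(BJ)/def2-SVP in the gas phase on the substituted carbon at carbon path, 4.8 kcal/mol, and that on the substituted carbon at oxygen path, 5.6 kcal/mol, are about the same.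

That leaves the two products. The reaction energy in electronic energy between the separate, relaxed molecules of the two sides at ωB97M-V/def2-TZVP//B3LYP-D3(BJ)/def2-SVP in the gas phase on the substituted carbon at carbon path, -51.0 kcal/mol, is higher than that on the substituted carbon at oxygen path, -52.5 kcal/mol.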